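Start with the reaction as drawn: `O=C[C:5]1=[C:2](c2ccccc2)[O:6][C:8](=[O:1])[C:9]1=[O:4]>>O=C[C:5]([C:2](c1ccccc1)=[O:6])=[C:9]=[O:4].[C-:8]#[O+:1]`. The reactant holds a five-membered ring. What do you see around it? C2 carries the phenyl group and is bonded to the ring oxygen O6, and its neighbour C5 carries the formyl group. C8 stands between O6 and C9, with O1 on it as a carbonyl oxygen; C9 carries O4 in the same way. Now compare the two sides. O6-C8 and C8-C9 break, and C8 leaves with O1. O6-C2 rises to a double bond, C5-C2 drops to a single bond, C9-C5 rises to a double bond, and C8-O1 rises to a triple bond. As drawn, from left to right, this step is a loss of carbon monoxide from a furan-2,3-dione to an alpha-oxoketene.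

So what is open? How high is the barrier to this step? And when you quote "the barrier", which number do you mean, given that one saddle point can be quoted in several kinds of energy and from more than one starting point?

Fix the convention for a moment: unless something else is named, an energy here is an electronic energy at ωB97M-V/def2-TZVP on geometries from B3LYP-D3(BJ)/def2-SVP in the gas phase, and a barrier is counted from the reactant at its lowest located minimum. The calculation gives a barrier of 28.8 kcal/mol in electronic energy above the reactant at its lowest located minimum at ωB97M-V/def2-TZVP//B3LYP-D3(BJ)/def2-SVP in the gas phase.

What comes next on the ladder of energies? Zero-point energy brings us to a barrier of 25.6 kcal/mol in electronic energy with zero-point energy above the reactant at its lowest located minimum at ωB97M-V/def2-TZVP//B3LYP-D3(BJ)/def2-SVP in the gas phase. And the enthalpy? Here you find a barrier of 26.4 kcal/mol in enthalpy above the reactant at its lowest located minimum at ωB97M-V/def2-TZVP//B3LYP-D3(BJ)/def2-SVP in the gas phase. Free energy is the next kind, and the harmonic treatment yields a barrier of 24.3 kcal/mol in free energy (harmonic, 1 atm) above the reactant at its lowest located minimum at ωB97M-V/def2-TZVP//B3LYP-D3(BJ)/def2-SVP in the gas phase.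

Now the soft vibrations. The treatment of low modes after Grimme places the entropy of each vibration between that of a harmonic oscillator and that of a free rotor, closer to the rotor the softer the vibration is, and it leaves zero-point energy and enthalpy harmonic. With that treatment the computed value is a barrier of 24.7 kcal/mol in free energy (low modes after Grimme, 1 atm) above the reactant at its lowest located minimum at ωB97M-V/def2-TZVP//B3LYP-D3(BJ)/def2-SVP in the gas phase.

What about the standard state? For the harmonic treatment, the other standard state brings a barrier of 24.3 kcal/mol in free energy (harmonic, 1 M) above the reactant at its lowest located minimum at ωB97M-V/def2-TZVP//B3LYP-D3(BJ)/def2-SVP in the gas phase. For the low modes, it brings a barrier of 24.7 kcal/mol in free energy (low modes after Grimme, 1 M) above the reactant at its lowest located minimum at ωB97M-V/def2-TZVP//B3LYP-D3(BJ)/def2-SVP in the gas phase.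

From where is the climb counted? The minimum at the reactant end of the path is a starting point of its own, and from there the calculation reports a barrier of 28.8 kcal/mol in electronic energy above the minimum at the reactant end of the path at ωB97M-V/def2-TZVP//B3LYP-D3(BJ)/def2-SVP in the gas phase.

Where does the step lead? The step has a reaction energy in electronic energy between the minima at the two ends of the path at B3LYP-D3(BJ)/def2-SVP in the gas phase that comes to 23.5 kcal/mol. The step also has a reaction energy in electronic energy between the minima at the two ends of the path at ωB97M-V/def2-TZVP//B3LYP-D3(BJ)/def2-SVP in the gas phase that comes to 13.0 kcal/mol.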